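The forecaster reasoned from the charges on the two sides of the step: `c1(c2n(c(=O)n(n[n:5]2)-c2c(cc(Cl)c(c2)OC#CC)F)nc1SC)C(=O)OCC.[Cl:6][CH2:1]C(=O)NC>>n1c(SC)c(c2[n+:5](nn(-c3cc(c(cc3F)Cl)OC#CC)c(n21)=O)[CH2:1]C(=O)NC)C(OCC)=O.[Cl-:6]`. The change drawn is an SN2 attack on an alkyl halide by a pyridine-type nitrogen. The substrate is a six-membered ring fused to a five-membered ring, and it bears an ethyl ester group, a methylthio group, a ring carbonyl and an aryl ring. In the chloroacetamide, C1 is the methylene carbon between the chlorine and the amide carbonyl. N5-C1 forms and C1-Cl6 breaks. In the product N5 carries a formal positive charge, and Cl6 appears as chloride.

The forecaster reasoned that two neutral partners would become a cation and an anion, and that only the attraction within the pair would pay for that separation. It thought this alone should make the step costly. The forecaster judged N5 a poor nucleophile. It reasoned that the ring carbonyl, the neighbouring ring nitrogens, the ester group and the aryl substituent would all drain density from that nitrogen, and that the thioether would offset this only in part. The forecaster expected some help from the electrophile. It reasoned that the adjacent amide carbonyl would lower the energy of the carbon-chlorine antibonding orbital and would stabilise the pentacoordinate carbon. The forecaster concluded that this relief should be modest. The forecaster expected a late transition state for a strongly uphill step with so weak a nucleophile. It reasoned that C1-Cl6 should be greatly stretched since chloride would need substantial charge development. N5-C1 should be fairly well formed and should be clearly longer than the final bond.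

Behind both energies and geometries stands a neural network potential named OrbMol v2. Counting starts at the two partners' complex, in gas-phase electronic energy, unless noted. The step costs a barrier that comes to 48.4 kcal/mol. The blind forecast of 34.0 kcal/mol for the barrier proved 14.4 kcal/mol too low. GFN2-xTB gave the Wiberg bond orders and the charges. The two changing bonds carry a bond order of 0.54 for N5-C1 at the saddle point and a bond order of 0.31 for C1-Cl6. For the bond to chlorine, the optimised structures have C1-Cl6 measuring 1.79 Å in the path's first minimum and C1-Cl6 measuring 2.52 Å at the saddle point. The guess of 2.40 Å for C1-Cl6 turned out 0.12 Å too short. On the nitrogen side, the computed geometries give N5-C1 at 1.47 Å at the path's product end and N5-C1 measuring 1.83 Å at the saddle point. The forecast of 1.95 Å for N5-C1 ended up 0.12 Å too long. The path was followed from one starting conformer. The potential imitates ωB97M-V in def2-TZVPD.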